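Here is the reaction as drawn, and you start by reading the groups off it: `CC(C)[C:5]1=[CH:7][CH2:9][S:4](=O)(=O)[CH2:3][CH:10]=[C:2]1C>>CC(C)/[C:5](=[C:2](\C)[CH:10]=[CH2:3])[CH:7]=[CH2:9].O=[S:4]=O`. What sits next to the sulfur? S4 bears two oxygens, and its two neighbours in the seven-membered ring are the methylene carbons C3 and C9. The step drawn here, read from left to right, is a cheletropic loss of sulfur dioxide from a 2,7-dihydrothiepine 1,1-dioxide to a hexa-1,3,5-triene whose middle double bond is cis along the chain. In the triene that forms, the chain runs cis through the middle double bond, so the two other groups on that bond, one of them a methyl group, stand cis to each other; whether the bond is labelled E or Z depends only on the priority ranks of its groups. What lies beyond those methylene carbons? C3 is joined to C10 and C9 to C7, and each of C10 and C7 carries one hydrogen. C10-C2 and C5-C7 are the two ring double bonds, with the single bond C2-C5 linking them. C2 bears a methyl group and C5 an isopropyl group. Which bonds change? C3-S4 and C9-S4 break. C3-C10 and C7-C9 each rise to a double bond, C10-C2 and C5-C7 each drop to a single bond, and C2-C5 rises to a double bond. What do you get? C3 and C9 are now the methylene ends of the open chain `C=C/C(C)=C(\C=C)C(C)C`, and S4 stands with its two oxygens in `O=S=O`. Barriers from the reactant at its lowest located minimum, in electronic energy, in the gas phase, on geometries optimised at B3LYP-D3(BJ)/def2-SVP. This step's barrier is 22.2 kcal/mol at B3LYP/def2-SVP and 24.1 kcal/mol at B3LYP-D3(BJ)/def2-SVP: it moves by +1.9 kcal/mol. The moves of 137 steps computed alike in its class have the median +1.6 kcal/mol; eight of ten are found in the span from +0.9 kcal/mol to +1.8 kcal/mol: this step lies over the upper end of that span. What carries over to a next step computed alike is the barrier at B3LYP/def2-SVP plus the class's median, with an allowance of 0.7 kcal/mol, as an estimate of the barrier at B3LYP-D3(BJ)/def2-SVP: no fewer than eight of ten counted steps lay within the allowance. With nothing added this step's barriers at B3LYP/def2-SVP and at B3LYP-D3(BJ)/def2-SVP lie 1.9 kcal/mol apart; adding the median gives 23.8 kcal/mol and leaves 0.3 kcal/mol: within the allowance; the allowance is the longer of the span's two sides from the median, so a step beyond the end nearer the median can still lie within the allowance. This step is itself among the 137 steps counted. On the same geometries the more reliable ωB97M-V/def2-TZVP gives this step a barrier of 41.4 kcal/mol.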